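Given `C[C:8](C)(C)[CH:2]=O.O=[C:7]=[CH2:5]>>C[C:8](C)(C)[C:7](=O)[CH2:5][CH:2]=O`, the forecaster thought of an insertion of a carbon-carbon double bond into a carbon-carbon single bond. Partner A is `C[C:8](C)(C)[CH:2]=O`, which bears C2 and C8, and partner B is `[CH2:5]=[C:7]=O`, which bears C5 and C7. Read off the drawing, C8 is the quaternary carbon of the tert-butyl group and is bonded to the aldehyde carbon C2. C5 is the methylene end of partner B, and C7 is the carbon that carries its oxygen. Comparing the two sides, C5-C2 forms, C8-C7 forms and C8-C2 breaks, and C5-C7 drops to a single bond. The product has two carbonyl groups, with C5 standing between C7 and C2.

What can be said of all this from the drawing alone? The forecaster pictured C2, C5, C7 and C8 in a ring of four atoms. It reasoned that C8 would bridge C2 and C7 much as a migrating group does in a shift. The forecaster argued that a strong carbon-carbon bond would have to break with C8 only loosely held on both sides. The forecaster reasoned that the ring would enjoy no cyclic stabilisation of the pericyclic kind. It judged such a transition state costly and expected a barrier to match. For the saddle point, the forecaster expected C5-C2 to be partly formed. C8-C2 should be stretched but not yet severed, with C8 roughly midway between its old and new partners. The forecaster concluded that this balance of forming and breaking would place the transition state centrally on the path. It guessed a length for each of these two bonds and a figure for the barrier.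

What has to be known first is whether a single saddle point joins the two sides. The path runs in one stage, and the saddle point carries a single imaginary frequency of 537i cm-1. Which motion does that mode carry? Of the stretching of the three forming and breaking bonds in the imaginary mode, C8-C2 makes up 51%.

How long is the forming bond from C5 to C2? The optimised structures give C5-C2 measuring 1.52 Å at the product end of the path and C5-C2 measuring 1.65 Å at the transition state. The forecast of 2.05 Å for C5-C2 came out 0.40 Å too long.

The bond that breaks comes next. It starts from C8-C2 measuring 1.52 Å at the reactant end of the path and stands at C8-C2 measuring 2.09 Å at the transition state. The forecast of 1.95 Å for C8-C2 came out 0.14 Å too short, which counts as a hit.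

That leaves the bond that C8 makes with C7. The calculation has C8-C7 measuring 1.54 Å at the product end of the path and C8-C7 measuring 2.54 Å at the transition state. The forecaster had put C8 roughly midway, but at the saddle point it lies nearer to C2 than to C7.

How much of each change is done at the saddle point? The question needs bond orders and charges, and the charges are IAO charges and the bond orders are of Wiberg's kind, in the IAO basis. The structure shows a C5-C2 bond order of 0.73 at the transition state, a C8-C2 bond order of 0.46 and a C8-C7 bond order of 0.18. For the bond drawn double between C5 and C7, the calculation has a C5-C7 bond order of 1.19. Now the progress of each bond. C5-C2 has covered 74% of the way to its product bond order, and C8-C7 has covered 19% of the way to its product bond order. C8-C2 has covered 52% of the way to its product bond order. Along the path C5-C2 changes before C8-C7. The three forming and breaking bonds have made 48% of their change in bond order on average at the transition state. The blind forecast that the transition state would be central holds: the transition state is central.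

Has charge crossed between the partners at that point? Partner A has taken up 0.35 e of charge at the transition state, and partner B has given up 0.35 e of charge at the transition state. On C2 the calculation goes from a charge of 0.28 e on C2 at the reactant end of the path to a charge of 0.19 e on C2 at the transition state. C5 has a charge of -0.52 e on C5 at the reactant end of the path and a charge of -0.35 e on C5 at the transition state. The frontier orbitals can be set side by side. The calculation has a gap of 5.8 eV from the HOMO of partner A to the LUMO of partner B at B3LYP-D3(BJ)/def2-SVP. The reverse pairing shows a gap of 6.0 eV from the HOMO of partner B to the LUMO of partner A at B3LYP-D3(BJ)/def2-SVP.

The cost is the last question. What follows is electronic energy at B3LYP-D3(BJ)/def2-SVP in the gas phase wherever nothing else is named, with each barrier counted from the separated molecules. The calculation's first figure for the climb is a barrier of 66.9 kcal/mol in electronic energy above the separated molecules at M06-2X/def2-TZVP//B3LYP-D3(BJ)/def2-SVP in the gas phase. A second figure for it is a barrier of 67.3 kcal/mol in electronic energy above the separated molecules at ωB97M-V/def2-TZVP//B3LYP-D3(BJ)/def2-SVP in the gas phase. How does the cost divide between the partners? The 62.5 kcal/mol of electronic energy to distort partner A, the 13.9 kcal/mol of electronic energy to distort partner B and the electronic interaction energy of -14.2 kcal/mol between them add up to the barrier of 62.2 kcal/mol in electronic energy above the separated molecules at B3LYP-D3(BJ)/def2-SVP in the gas phase. The blind forecast of 48.0 kcal/mol for the barrier in electronic energy above the separated molecules at B3LYP-D3(BJ)/def2-SVP in the gas phase came out 14.2 kcal/mol too low.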